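Which bonds change in the step `CC(C)(C)[C:1]1=[C:9](C)[CH2:2][N:6]=[N:7][CH2:5]1>>CC(C)(C)[C:1]([C:9](C)=[CH2:2])=[CH2:5].[N:7]#[N:6]`, and how high is its barrier?

C1 carries the tert-butyl group and C9 the methyl group, and a double bond joins these two ring carbons. Each of them has a methylene group as its other ring neighbour: C5 stands next to C1, and C2 stands next to C9. C5 is bonded to N7 and C2 to N6, and a double bond joins N6 and N7. The reactant `C[C:9]1=[C:1](C(C)(C)C)[CH2:5][N:7]=[N:6][CH2:2]1` is therefore a six-membered ring of four carbons and two nitrogens. The two methylene ends have different neighbours as drawn, the carbon with the tert-butyl group at C5 and the carbon with the methyl group at C2, so C5-N7 and C2-N6 are two different bonds.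

The products settle which bonds must go. The small product `[N:7]#[N:6]` holds both nitrogens and no carbon, so C5-N7 and C2-N6 both break, and the nitrogens leave as one molecule. The carbon product `[CH2:2]=[C:9](C)[C:1](=[CH2:5])C(C)(C)C` is an open chain running C5, C1, C9, C2, with the tert-butyl group still on C1 and the methyl group still on C9. C5-C1 and C9-C2 each rise to a double bond, and C1-C9 drops to a single bond. No hydrogen changes place: C2 and C5 are methylene carbons on both sides of the arrow. The step joins no atoms that were apart, for every link in the chain and the link between the nitrogens already stand in the ring.

Energies are electronic, at B3LYP-D3(BJ)/def2-SVP; the barrier is counted from the minimum at the reactant end of the path; each number in a solvent rests on single points at the gas-phase geometries and is set against the gas phase; 0.5 kcal/mol or less counts as about the same. The calculation finds for this step a barrier of 12.4 kcal/mol in the gas phase. The conductor-like model raises the barrier by 2.2 kcal/mol in acetonitrile and raises it by 1.2 kcal/mol in toluene. SMD raises the barrier by 3.1 kcal/mol in acetonitrile and raises it by 1.8 kcal/mol in toluene. Between the conductor-like model and SMD the barrier differs most for acetonitrile: by 0.9 kcal/mol, SMD's being the higher. Charges are IAO charges. The labelled atoms are the ring atoms as drawn, the carbons C1, C9, C2 and C5 and the nitrogens N6 and N7: C5-N7 and C2-N6 break, C5-C1 and C9-C2 rise to double bonds, C1-C9 drops to a single bond, and N6-N7 becomes the triple bond of the departing molecule. Signs aside, the labelled atoms bear about as much charge at the transition state as at the reactant end of the path. Take 100 steps computed alike whose labelled atoms bear about as much charge, signs aside, at the transition state: acetonitrile in the conductor-like model lowers the barrier in 54 of them, leaves it about the same in 33 and raises it in 13; this step is among the 13 with the higher barrier; in SMD acetonitrile raises this step's barrier.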